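`C[CH:4]=[C:3]=O.Fc1cc(F)cc([CH:2]=[O:9])c1>>C[C@H:4]1[C:3](=O)[O:9][C@H:2]1c1cc(F)cc(F)c1`

`O=[C:3]=[CH:4]F.Fc1cc(F)cc([CH:2]=[O:9])c1>>O=[C:3]1[C@H:4](F)[C@H:2](c2cc(F)cc(F)c2)[O:9]1`

The two reactions drawn here belong to one class: read from left to right, each is a [2+2] cycloaddition of a ketene with a carbonyl compound to a beta-lactone.

Both reactions share one carbonyl partner, an aldehyde whose carbon C2 and oxygen O9 form the reacting double bond. C2 also carries a benzene ring with two fluorine atoms, each meta to the ring carbon bound to C2. Both reactions share the ketene core as well, in which C3 is doubly bonded to its own oxygen and to C4. In the methyl member and the fluoro member alike, two bonds form: C4-C2 and C3-O9. The C4-C3 bond drops to a single bond, and the C2-O9 bond drops to a single bond. The one changed group sits directly on C4, an atom that gains a bond: the methyl member carries a methyl group there, the fluoro member a fluorine atom, and each has one hydrogen beside it. No atom leaves, and each product holds all the atoms of its two reactants. That product is a four-membered ring of C2, C4, C3 and O9, with O9 as the ring oxygen and C3 as a carbonyl carbon. C2 bears the fluorinated benzene ring and a hydrogen, and both C2 and C4 are drawn as stereocentres.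

Both members' barriers are counted from the separated molecules; every barrier below is computed at B3LYP-D3(BJ)/def2-SVP in the gas phase; both kinds of energy are asked on one set of geometries, optimised at B3LYP-D3(BJ)/def2-SVP, with the harmonic frequencies from there; gaps of 1.0 kcal/mol or less are left uncalled; 298.15 K and 1 atm, ideal gas, are the conditions of the free energies; the free energy, unlike the electronic energy, counts that two separate molecules give up free motion to reach one saddle point.

The methyl member comes to a barrier of 18.8 kcal/mol in electronic energy, the fluoro member to one of 8.1 kcal/mol; the fluoro member's is the lower by 10.7 kcal/mol.

In free energy the barrier is 32.3 kcal/mol for the methyl member and 22.0 kcal/mol for the fluoro member; the gap is 10.3 kcal/mol, and the lower barrier is the fluoro member's.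

From electronic energy to free energy the methyl member's barrier moves by +13.5 kcal/mol and the fluoro member's by +13.9 kcal/mol; the gap between the two, counted as the fluoro member's barrier less the methyl member's, changes from -10.7 kcal/mol to -10.3 kcal/mol, by 0.4 kcal/mol.

Among 461 counted pairs that 357 reactions of the class form, a single barrier moves by a median of 14.1 kcal/mol, the gap of a pair by a median of 0.3 kcal/mol, signs left aside; eight of ten gaps keep within 0.8 kcal/mol; where the gap is called in electronic energy, in 338 pairs, the order holds in free energy in 325, turns in none and is too close to call in 13; the count holds this pair too.

Should a further pair of this class come up, the gap in electronic energy carries over to free energy as it is, within 0.8 kcal/mol in eight cases of ten; a barrier by itself moves by 14.1 kcal/mol in the median, at least twice as far as a gap (0.3 kcal/mol); these numbers are on the change of the kind of energy alone, not on how true the harmonic treatment is.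

Worked on this pair: a move of 0.4 kcal/mol, within the 0.8 kcal/mol that eight of ten keep; and the order stands: the lower barrier is the fluoro member's in electronic energy and in free energy.

How often such an estimate holds was counted on some computed cases of the class; for further cases it may hold less often.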